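In `C(N(C(C#Cc1ccccc1)=O)c1[c:3]cc(Br)cc1C(=O)N)[CH:5]=[CH2:6]>>c12[c:3]([CH2:6][CH:5]CN2C(=O)C#Cc2ccccc2)cc(Br)cc1C(=O)N`, how near must C3 and C6 stand at the saddle point, and what does the closure cost?

The drawn structures frame the answer. C3 is a carbon of the benzene ring that carries an unpaired electron and no hydrogen. Its neighbour in the ring bears the nitrogen, and that nitrogen holds the allyl group and the phenylpropynoyl group. The carboxamide group stands on the ring carbon at the other side of the nitrogen-bearing carbon, and the bromine stands two ring atoms from C3. In the allyl group a methylene links the nitrogen to C5, and C5 is doubly bonded to the terminal carbon C6.

Comparing the two drawn sides, C6-C3 forms and no drawn bond breaks. C6-C5 becomes a single bond, and C5 carries the unpaired electron in the product. The change drawn is an attack of an aryl radical on an allyl group that closes a six-membered ring.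

Two questions open here: how long is the forming bond at the transition state, and how far has C6-C5 stretched there? The optimised alkene has a C6-C5 length of 1.32 Å at the path's reactant end. The calculation places the reacting atoms at C6-C3 measuring 2.33 Å at the saddle, with C6-C5 of length 1.34 Å in the transition structure. On the other side of the arrow, the same two bonds appear as C6-C3 measuring 1.51 Å at the path's end and C6-C5 measuring 1.49 Å at the end of the path.

Now the energy. The geometries and energies rest on OrbMol v2, which is a neural network potential. For what comes next, the measure is gas-phase electronic energy, from the minimum on the reactant side. How high is the step, and where does it finish? The closure faces a barrier of 4.0 kcal/mol. This step carries a -40.4 kcal/mol reaction energy between the path's two minima. The path began from one starting conformer. The potential approximates ωB97M-V in def2-TZVPD.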